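Notes on this one, for later. Start with what the forecaster had in front of it: the structures, the bonds that change, the level and the medium, and not one number of the calculation.

The step as drawn: `COc1ccccc1[C:5]#[C:9][CH2:1][O:3][C:2](C)=[CH2:4]>>COc1ccccc1[C:5]([CH2:4][C:2](C)=[O:3])=[C:9]=[CH2:1]`. The step drawn here, read from left to right, is a propargyl Claisen-type [3,3]-sigmatropic rearrangement to an allene.

Reading the labels: C5 carries the aryl ring with its ortho methoxy group and is triply bonded to C9. C9 is joined to the methylene carbon C1, and C1 is bonded to O3. O3 goes on to C2, which bears a methyl group and a double bond to the terminal carbon C4. On the product side C4-C5 is a new bond and O3-C1 is lost. C2-O3 rises to a double bond, C4-C2 drops to a single bond, and the triple bond C9-C5 ends as a double bond of the allene, with C1-C9 as the other one. At the transition state the reacting atoms C1, C9, C5, C4, C2 and O3 form a ring of six atoms.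

From these structures the forecaster reasoned that the aryl group on C5 would conjugate with the developing allene and lower the barrier relative to a bare alkyne. It reasoned that bonding to a linear alkyne carbon would cost some bending. That bending should keep the barrier somewhat above that of a simple allyl vinyl ether. The forecaster pictured a loose transition state with O3-C1 stretched. It expected C4-C5 to stay long because the alkyne carbon would approach at an angle and the new bond would be weak at that point. The forecaster judged that bond breaking and bond forming would be at about equal stages. It assumed that the transition state would still be unlike the product despite a strongly exothermic product side, mistakenly taking exothermicity to favour a product-like transition state, when by the Hammond postulate it favours a reactant-like one. The forecaster concluded that the transition state would be central.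

Now the calculation. The level is ωB97X-D/def2-TZVP//B3LYP-D3(BJ)/def2-SVP in the gas phase, the energies are given in electronic energy and a barrier is counted from the minimum at the reactant end of the path, unless something else is named. The climb comes out as a 30.0 kcal/mol barrier at ωB97X-D/def2-TZVP//B3LYP-D3(BJ)/def2-SVP in the gas phase, in electronic energy, above the minimum at the reactant end of the path. The blind forecast of 29.0 kcal/mol for the barrier in electronic energy above the minimum at the reactant end of the path at ωB97X-D/def2-TZVP//B3LYP-D3(BJ)/def2-SVP in the gas phase proved 1.0 kcal/mol too low, which counts as a hit. Across the step the calculation has a reaction energy of -23.9 kcal/mol at ωB97X-D/def2-TZVP//B3LYP-D3(BJ)/def2-SVP in the gas phase, in electronic energy, between the minima at the two ends of the path.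

On to the geometry. The optimised saddle point has a single imaginary frequency of 488i cm-1. Of the stretching of the two forming and breaking bonds in the imaginary mode, O3-C1 makes up 56%.

The new bond comes with a C4-C5 distance of 1.53 Å at the product end of the path and a C4-C5 distance of 2.25 Å at the transition state. The forecast of 2.25 Å for C4-C5 proved exactly right, which counts as a hit.

The bond being broken starts from an O3-C1 distance of 1.42 Å at the reactant end of the path and stands at an O3-C1 distance of 1.86 Å at the transition state. The forecast of 1.95 Å for O3-C1 proved 0.09 Å too long, which counts as a hit.

Next, how far each bond has come. By bond order is meant the Wiberg bond order in the IAO basis, by charge the IAO charge, at B3LYP-D3(BJ)/def2-SVP. The two main bonds show a C4-C5 bond order of 0.30 at the transition state and an O3-C1 bond order of 0.47. C4-C5 has covered 31% of the way to its product bond order, and O3-C1 has covered 50% of the way to its product bond order. O3-C1 is further along than C4-C5 at the transition state. Around the oxygen end of the ring the computed structure has a C2-O3 bond order of 1.34 at the transition state and a C4-C2 bond order of 1.48. Around the alkyne end it has a C1-C9 bond order of 1.40 and a C9-C5 bond order of 2.33. The oxygen itself carries -0.34 e on O3 at the reactant end of the path and -0.42 e on O3 at the transition state.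

Now the whole ring at once. On average the two forming and breaking bonds stand at 41% of their change in bond order. The two bonds come with a synchronicity of 0.77 at the transition state. Along the path the bonds change in one stage. The blind forecast that the transition state would be central holds: this is a central transition state.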